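`COC(=O)[N-:4][N+:1](C)=[CH2:8].CO[C:7]#[C:5]C`

Start, as you always do, with the bonds. C8-C7 forms and N4-C5 forms; these are the two new bonds of the step. Look at the partners. One is `COC(=O)[N-:4][N+:1](C)=[CH2:8]`: N1 carries a formal positive charge and a methyl group and is drawn with a double bond to the methylene carbon C8, while N4 carries the formal negative charge and the methyl ester group. The other partner is `CO[C:7]#[C:5]C`, in which C7 bears the methoxy group and C5 bears a methyl group. What comes out? The product `COC(=O)[N:4]1[N:1](C)[CH2:8][C:7](OC)=[C:5]1C`, a five-membered ring made of N4, N1, C8, C7 and C5. In the drawing C8-N1 drops to a single bond, and the triple bond between C7 and C5 is left as a double bond inside the ring.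

Now the open questions. How high is the barrier of this ring closure? How far does the answer depend on the level at which you ask? And does the reaction energy depend on it as well?

You need a convention before any energy is named, and here it is: the level is B3LYP-D3(BJ)/def2-SVP in the gas phase and the energies are given in electronic energy, unless something else is named; a barrier is counted from the complex of the two partners. The saddle point and the minima on both sides of it were optimised there, and every other level is a single point on those structures.

For the geometry's own level the calculation finds a barrier in electronic energy above the complex of the two partners at B3LYP-D3(BJ)/def2-SVP in the gas phase that comes to 10.5 kcal/mol. The same level gives a -60.9 kcal/mol reaction energy in electronic energy between the minima at the two ends of the path at B3LYP-D3(BJ)/def2-SVP in the gas phase.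

What happens when only the basis set is exchanged? You get a barrier in electronic energy above the complex of the two partners at B3LYP-D3(BJ)/6-31G(d)//B3LYP-D3(BJ)/def2-SVP in the gas phase that comes to 9.9 kcal/mol. As for the shift, set against B3LYP-D3(BJ)/def2-SVP, B3LYP-D3(BJ)/6-31G(d)//B3LYP-D3(BJ)/def2-SVP moves the barrier, counted from the complex of the two partners, by 0.6 kcal/mol, which counts as about the same, both in electronic energy in the gas phase.

Next on the list, again with the basis set of the geometry, you read a barrier in electronic energy above the complex of the two partners at PBE0-D3(BJ)/def2-SVP//B3LYP-D3(BJ)/def2-SVP in the gas phase that comes to 9.3 kcal/mol. Set against B3LYP-D3(BJ)/def2-SVP, PBE0-D3(BJ)/def2-SVP//B3LYP-D3(BJ)/def2-SVP lowers the barrier, counted from the complex of the two partners, by 1.2 kcal/mol, both in electronic energy in the gas phase. Its reaction energy is worth a look too: the computed value is a -70.3 kcal/mol reaction energy in electronic energy between the minima at the two ends of the path at PBE0-D3(BJ)/def2-SVP//B3LYP-D3(BJ)/def2-SVP in the gas phase.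

Then come the three remaining levels. The single point of the next one yields a barrier in electronic energy above the complex of the two partners at M06-2X/6-311+G(d,p)//B3LYP-D3(BJ)/def2-SVP in the gas phase that comes to 14.3 kcal/mol. Set against B3LYP-D3(BJ)/def2-SVP, M06-2X/6-311+G(d,p)//B3LYP-D3(BJ)/def2-SVP raises the barrier, counted from the complex of the two partners, by 3.8 kcal/mol, both in electronic energy in the gas phase. And the one after that? Set against B3LYP-D3(BJ)/def2-SVP, ωB97X-D/6-311+G(d,p)//B3LYP-D3(BJ)/def2-SVP raises the barrier, counted from the complex of the two partners, by 4.0 kcal/mol, both in electronic energy in the gas phase. For the last of them, set against B3LYP-D3(BJ)/def2-SVP, ωB97M-V/def2-TZVP//B3LYP-D3(BJ)/def2-SVP raises the barrier, counted from the complex of the two partners, by 3.6 kcal/mol, both in electronic energy in the gas phase.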